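`C[N:2]=[C:5]=O.C=[CH:4][O:7]C`

On the left of the arrow a methyl group sits on N2 and a doubly bonded oxygen on C5, while C4 carries one hydrogen and a methylene end and O7 carries a methyl group: `C[N:2]=[C:5]=O.C=[CH:4][O:7]C>>C=[CH:4][N:2](C)[C:5](=O)[O:7]C`. A class here gathers steps in which the same bonds change; in this step a carbon-nitrogen bond forms, a carbon-oxygen bond forms, a carbon-oxygen bond breaks and a carbon-nitrogen double bond becomes a single bond; its fellow members are steps that start from two molecules, from a public data set, recomputed here. For the class it counts which bonds change and which of them share an atom, nothing else in the molecules; no member has more than 10 non-hydrogen atoms. One molecule, `C[N:2]=[C:5]=O`, is methyl isocyanate: N2 and C5 are joined by a double bond, and C5 has another double bond to its oxygen. The other, `C=[CH:4][O:7]C`, is methyl vinyl ether: O7 links its methyl group to C4, the vinyl carbon that bears the oxygen. In this step C4-O7 breaks, and C4-N2 forms as the new bond at the vinyl group. O7-C5 forms as well and brings the methoxy group onto C5, and N2-C5 drops to a single bond. At the saddle point the reacting atoms C4, N2, C5 and O7 form a ring of four atoms. What is new in the product, `C=[CH:4][N:2](C)[C:5](=O)[O:7]C`, is a carbamate: N2 now bears the vinyl group beside its methyl group, and C5 bears the methoxy group beside its doubly bonded oxygen. On geometries from B3LYP-D3(BJ)/def2-SVP throughout: electronic energies in the gas phase, with barriers from the separated molecules. This step's barrier reads 50.6 kcal/mol at B3LYP-D3(BJ)/def2-SVP and 52.7 kcal/mol at ωB97M-V/def2-TZVP, a move by +2.1 kcal/mol. Over 70 steps of the class, computed alike, that change has a median of +4.3 kcal/mol; its middle eight tenths run from +2.3 kcal/mol to +7.9 kcal/mol: this step lies under the lower end of that span. In eight of ten or more of these steps the class's median, added to the barrier at B3LYP-D3(BJ)/def2-SVP, gave the barrier at ωB97M-V/def2-TZVP to within 3.6 kcal/mol: on a next step of the class computed alike allow for that much. For this step the sum of 50.6 kcal/mol and the median is 54.9 kcal/mol; the barrier at ωB97M-V/def2-TZVP is 52.7 kcal/mol, 2.2 kcal/mol away, within the allowance; without the median the distance is 2.1 kcal/mol; for this one step adding the median widens the miss; the allowance is the longer of the span's two sides from the median, so a step beyond the end nearer the median can still lie within the allowance. This step is one of the 70 steps counted.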